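Look at the reactant with me, `C[CH2:6][n:8]1[nH][n:3]1O`. You see a ring of three nitrogen atoms. N8 carries the ethyl group through its methylene carbon C6, N3 carries a hydroxyl group, and the nitrogen between them carries a hydrogen. Now look at the product, `C[CH2:6][N@+:3]1(O)N[N-:8]1`. What has happened to the ethyl group? It has left N8 and sits on N3, next to the hydroxyl group. The bond C6-N8 breaks and the bond C6-N3 forms, and the three nitrogen atoms remain joined as a ring. What about the formal charges? N3 now has four neighbours and is drawn with a positive charge, while N8 is left with its two ring neighbours and is drawn with a negative charge. So a neutral ring turns into one with separated charges, all by moving one carbon from one nitrogen to the adjacent one.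

That much you can read from the drawings. What you still need to ask is how high the saddle point lies, how the two ends of the path compare in energy, and how far those values differ from one level to another on the same set of optimised structures.

A word on conventions before any value appears: energies are given in electronic energy at B3LYP-D3(BJ)/def2-SVP in the gas phase, unless something else is named, and a barrier is counted from the minimum at the reactant end of the path. At the level where the structures were optimised, the migration of C6 meets a barrier of 83.4 kcal/mol in electronic energy above the minimum at the reactant end of the path at B3LYP-D3(BJ)/def2-SVP in the gas phase. Across the whole step the calculation finds a 28.1 kcal/mol reaction energy in electronic energy between the minima at the two ends of the path at B3LYP-D3(BJ)/def2-SVP in the gas phase.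

Which level comes next? Take the one with the neighbouring name, as a single point, where you get a barrier of 83.8 kcal/mol in electronic energy above the minimum at the reactant end of the path at B3LYP/def2-SVP//B3LYP-D3(BJ)/def2-SVP in the gas phase. For the shift, in electronic energy in the gas phase, the change from B3LYP-D3(BJ)/def2-SVP to B3LYP/def2-SVP//B3LYP-D3(BJ)/def2-SVP moves the barrier, counted from the minimum at the reactant end of the path, by 0.5 kcal/mol, which counts as about the same. The two ends of the path are separated here by a 29.0 kcal/mol reaction energy in electronic energy between the minima at the two ends of the path at B3LYP/def2-SVP//B3LYP-D3(BJ)/def2-SVP in the gas phase.

Now the remaining level, again as a single point, which yields a barrier of 86.6 kcal/mol in electronic energy above the minimum at the reactant end of the path at M06-2X/def2-TZVP//B3LYP-D3(BJ)/def2-SVP in the gas phase. Its value for the whole step is a 30.3 kcal/mol reaction energy in electronic energy between the minima at the two ends of the path at M06-2X/def2-TZVP//B3LYP-D3(BJ)/def2-SVP in the gas phase. And the shift against the starting level? Here, in electronic energy in the gas phase, the change from B3LYP-D3(BJ)/def2-SVP to M06-2X/def2-TZVP//B3LYP-D3(BJ)/def2-SVP raises the barrier, counted from the minimum at the reactant end of the path, by 3.3 kcal/mol.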